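`c1cc([C@@H:4]2[CH:6]=[CH:7][CH2:1][N:5]=[N:8]2)ccn1>>c1cc(/[CH:4]=[CH:6]\[CH:7]=[CH2:1])ccn1.[N:8]#[N:5]`

`C[C@H:4]1[CH:6]=[CH:7][CH2:1][N:5]=[N:8]1>>C/[CH:4]=[CH:6]\[CH:7]=[CH2:1].[N:5]#[N:8]`

The two reactions drawn here belong to one class: read from left to right, each is a retro-Diels-Alder loss of dinitrogen from a 3,6-dihydropyridazine to a diene.

One change separates the two structures: the group on C4 is a pyridine ring in the 4-pyridyl member, joined through the carbon opposite its ring nitrogen, and a single carbon with three hydrogens in the methyl member. Each reactant is a six-membered ring of four carbons and two neighbouring nitrogens. Going round it: C4, C6, C7, C1, N5, N8, and on to C4 again, with double bonds drawn at C6-C7 and N5-N8. C4 also carries one hydrogen and is a stereocentre; C1 is a methylene carbon. In both members two bonds break, C4-N8 and C1-N5, and the drawing shows no new bond between atoms that started apart. C4-C6 rises to a double bond. C7-C1 rises to a double bond. C6-C7 drops to a single bond. N5 and N8 leave as dinitrogen, their double bond drawn as a triple bond in the product. The changed group sits directly on C4, a reacting carbon whose bond to nitrogen breaks, and it stays there in the product. The products in each case are dinitrogen and an open-chain diene running C4, C6, C7, C1, with the group at the C4 end.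

No structure is optimised anew for either level: the geometries are those of B3LYP-D3(BJ)/def2-SVP; the barriers are told in electronic energy, in the gas phase; two barriers that lie 1.0 kcal/mol or less apart count as too close to call; for either member a barrier is the height above the reactant at its lowest located minimum.

At B3LYP-D3(BJ)/def2-SVP the barrier is 8.4 kcal/mol for the 4-pyridyl member and 11.9 kcal/mol for the methyl member: the two lie 3.5 kcal/mol apart, and the 4-pyridyl member has the lower barrier.

At ωB97M-V/def2-TZVP the calculation gives 13.0 kcal/mol for the 4-pyridyl member and 15.7 kcal/mol for the methyl member; between the two lies a gap of 2.7 kcal/mol, the 4-pyridyl member being the lower.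

From B3LYP-D3(BJ)/def2-SVP to ωB97M-V/def2-TZVP the 4-pyridyl member's barrier moves by +4.6 kcal/mol and the methyl member's by +3.8 kcal/mol: the gap (the methyl member's barrier less the 4-pyridyl member's) goes from +3.5 kcal/mol to +2.7 kcal/mol and so moves by 0.8 kcal/mol.

Taking the counted pairs of the class together, 315 pairs of 253 reactions, a barrier's move has a median size of 3.4 kcal/mol, a gap's move one of 0.4 kcal/mol, and eight of ten gaps move by no more than 0.8 kcal/mol; counted over the 144 pairs whose gap is called at B3LYP-D3(BJ)/def2-SVP: the same order at ωB97M-V/def2-TZVP in 120, the other order in none, too close to call in 24; the count holds this pair too.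

As for a further pair of this class, the gap at ωB97M-V/def2-TZVP is estimated as the gap at B3LYP-D3(BJ)/def2-SVP, plus or minus 0.8 kcal/mol in eight cases of ten; the barriers themselves move at least twice as far: 3.4 kcal/mol in the median against 0.4 kcal/mol; the 0.8 kcal/mol comes from the spread of the gaps' moves and holds nothing of the error of either level.

This pair's gap moves by 0.8 kcal/mol, within the 0.8 kcal/mol that eight of ten keep; the order of the two holds, with the 4-pyridyl member the lower at B3LYP-D3(BJ)/def2-SVP as at ωB97M-V/def2-TZVP.

How often such an estimate holds was counted on some computed cases of the class; for further cases it may hold less often.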